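What could the forecaster see, and what could it not? It had the two drawn molecules, the product, the bonds that change, the level and the medium; it had no energy, no distance and no bond order from the calculation. Partner A is `O=[C:3]=[CH:9]Br`, which bears C3 and C9, and partner B is `CC(C)(C)OC[CH:6]=[O:2]`, which bears O2 and C6. C9 carries the bromine and C6 carries the tert-butoxymethyl group. Two bonds form, C9-C6 and C3-O2, while C9-C3 and C6-O2 each drop to a single bond. The product is drawn with a four-membered ring.

From those drawings alone, what has to be guessed? The forecaster reasoned that O2 would attack the central carbon C3, and that the bromine on C9 should make C3 still more electrophilic. The forecaster judged that C9-C6 would be the weaker interaction, given the groups on both carbons. C3-O2 should therefore dominate the saddle point, with C9-C6 sitting at a clearly greater distance and only modestly engaged. The forecaster concluded that the transition state would be central overall, because one bond should be largely made while the other should be only beginning. The forecaster argued that losing the two pi interactions should cost real energy; it reasoned that the bromine should give some of that back.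

Those are expectations, and each needs a number. The first thing to ask is how many stages the path has. The path runs in one stage.

Then the geometry: how long is each forming bond at the saddle point? The optimised structure has C9-C6 measuring 2.26 Å at the transition state. The forecast of 2.45 Å for C9-C6 came out 0.19 Å too long. And the bond to oxygen? Here the calculation has C3-O2 measuring 1.83 Å, and the forecast of 1.85 Å for C3-O2 came out 0.02 Å too long, which counts as a hit. A distance needs a yardstick. The finished ring supplies one, with C9-C6 measuring 1.54 Å at the product end of the path and C3-O2 measuring 1.37 Å.

Lengths are one measure and bond orders another, and the second needs its scale named. The bond orders are of Wiberg's kind, in the IAO basis and the charges are IAO charges, at B3LYP-D3(BJ)/def2-SVP. On that scale the saddle point shows a C9-C6 bond order of 0.29 at the transition state and a C3-O2 bond order of 0.39. The two bonds drawn double in the partners stand at a C9-C3 bond order of 1.37 and a C6-O2 bond order of 1.42. How far has each new bond travelled between its start and its end? C9-C6 stands at 29% of its change in bond order, and C3-O2 stands at 37% of its change in bond order. What of the pair as a whole? On average the two forming bonds stand at 33% of their change in bond order, with a synchronicity of 0.88 at the transition state. Where does that place the saddle point along the path? The blind forecast that the transition state would be central does not hold: the transition state is early.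

What remains is energy, and its convention has to come first. Barriers are counted from the separated molecules; unless something else is named they are given in electronic energy, in the gas phase, at ωB97M-V/def2-TZVP//B3LYP-D3(BJ)/def2-SVP. Where does the step finish? The calculation places the finish at a -38.3 kcal/mol reaction energy in electronic energy between the separate, relaxed molecules of the two sides at ωB97M-V/def2-TZVP//B3LYP-D3(BJ)/def2-SVP in the gas phase. How is the cost of the saddle point divided between the partners? The 17.7 kcal/mol of electronic energy to distort partner A, the 6.8 kcal/mol of electronic energy to distort partner B and the electronic interaction energy of -10.9 kcal/mol between them add up to the barrier of 13.6 kcal/mol in electronic energy above the separated molecules at B3LYP-D3(BJ)/def2-SVP in the gas phase. One height is still open. The calculation arrives at a 17.6 kcal/mol barrier in electronic energy above the separated molecules at ωB97M-V/def2-TZVP//B3LYP-D3(BJ)/def2-SVP in the gas phase. The blind forecast of 27.0 kcal/mol for the barrier in electronic energy above the separated molecules at ωB97M-V/def2-TZVP//B3LYP-D3(BJ)/def2-SVP in the gas phase came out 9.4 kcal/mol too high.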